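`Br[C:7]([CH:9]=[CH2:2])=[CH2:6].O=C1OC[CH:3]=[CH:5]1>>O=C1OC[C@@H:3]2[CH2:2][CH:9]=[C:7](Br)[CH2:6][C@H:5]12`

`C[C:7]([CH:9]=[CH2:2])=[CH2:6].O=C1OC[CH:3]=[CH:5]1>>C[C:7]1=[CH:9][CH2:2][C@H:3]2COC(=O)[C@H:5]2[CH2:6]1`

As drawn, from left to right, either reaction is a Diels-Alder reaction.

Common to the bromo member and the methyl member is the dienophile, a lactone ring of five atoms whose carbon-carbon double bond joins C3 and C5; C5 is bonded to the carbonyl carbon, and C3 to the ring methylene that carries the ring oxygen. Also common is the chain of the diene, C2, C9, C7 and C6, with its double bonds at C2-C9 and C7-C6. In both reactions two bonds form, C2-C3 and C6-C5, and no bond breaks. C3-C5, C2-C9 and C7-C6 each drop to a single bond, and C9-C7 rises to a double bond. The one difference is the group on C7: a bromine atom in the bromo member, a methyl group in the methyl member. C7 is an inner carbon of the diene and gains no new bond; its neighbour C6 gains one. Each product is a bicycle: a new ring of six carbons, C2, C3, C5, C6, C7 and C9, shares the C3-C5 bond with the lactone ring. The group stays on C7, which now carries the ring's double bond to C9. C3 and C5 are drawn as stereocentres in each product.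

The zero of both barriers is the separated molecules; the barriers are given in electronic energy, in the gas phase; the energies at both levels rest on the geometries optimised at B3LYP-D3(BJ)/def2-SVP; a gap is called only where it is larger than 1.0 kcal/mol. For the bromo member the barrier at B3LYP-D3(BJ)/def2-SVP is 13.8 kcal/mol, for the methyl member it is 12.6 kcal/mol; the methyl member's is the lower by 1.2 kcal/mol. At B3LYP-D3(BJ)/def2-TZVP, the bromo member has a barrier of 18.1 kcal/mol and the methyl member one of 17.3 kcal/mol; the gap, 0.8 kcal/mol, is too close to call. From B3LYP-D3(BJ)/def2-SVP to B3LYP-D3(BJ)/def2-TZVP the bromo member's barrier moves by +4.3 kcal/mol and the methyl member's by +4.7 kcal/mol; the gap, the methyl member's barrier less the bromo member's, goes from -1.2 kcal/mol to -0.8 kcal/mol: a move of 0.4 kcal/mol. Across 3,505 counted pairs of 3,749 reactions in this class, the median size of a barrier's move is 4.1 kcal/mol, that of a gap's move 0.3 kcal/mol; 0.7 kcal/mol or less is the move of eight gaps in ten; 2,051 of the pairs have a gap that is called at B3LYP-D3(BJ)/def2-SVP: at B3LYP-D3(BJ)/def2-TZVP the order is kept in 1,809 of these, turned round in 2 and too close to call in 240; this pair is one of those counted. As for a further pair of this class, carry the gap over from B3LYP-D3(BJ)/def2-SVP to B3LYP-D3(BJ)/def2-TZVP unchanged and allow 0.7 kcal/mol, which covers eight cases of ten; against a gap's 0.3 kcal/mol, a barrier's own median move is 4.1 kcal/mol: twice as much or more; these numbers leave aside how near either level comes to the truth. This pair's gap moves by 0.4 kcal/mol, within the allowance of 0.7 kcal/mol; the pair's order, called at B3LYP-D3(BJ)/def2-SVP, comes too close to call at B3LYP-D3(BJ)/def2-TZVP.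

How often such an estimate holds was counted on some computed cases of the class; for further cases it may hold less often.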